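Notes to self on one nitrone and two alkynes. The nitrone is `[CH2:7]=[N+:3]([O-:6])C(C)(C)C`: a tert-butyl group on N3, the formal positive charge on that same nitrogen, the formal negative charge on O6, and a bare methylene end at C7 that carries only hydrogens. The alkyne `[CH:5]#[C:2]c1cccs1` has a hydrogen on the terminal carbon C5 and the 2-thienyl ring on the internal carbon C2. The whole step as drawn is `CC(C)(C)[N+:3](=[CH2:7])[O-:6].c1csc([C:2]#[CH:5])c1>>CC(C)(C)[N:3]1[CH2:7][CH:5]=[C:2](c2cccs2)[O:6]1`. Two new bonds form, C7-C5 and O6-C2, and a five-membered ring closes.

In the second member the alkyne is `[CH:5]#[C:2]COC`, with the same nitrone and the same labels, and a methoxymethyl group on C2 in place of the ring. The one change sits directly on C2, an atom that gains a bond. C5, the other alkyne carbon, stands next to it. The methoxy oxygen stands one carbon removed from C2.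

The forecaster reasoned that a ring conjugated with the triple bond would narrow the frontier orbital gap of the alkyne from both sides. It also expected the ring to spread out any character building up on C2 in the transition structure. The forecaster judged that the methoxymethyl group would act like a plain alkyl group, with a mild inductive pull and no conjugation. The forecaster expected the 2-thienyl member to have the lower barrier, and it guessed a definite gap between the two.

Unless something else is named, an energy here is an electronic energy at ωB97M-V/def2-TZVP on geometries from B3LYP-D3(BJ)/def2-SVP in the gas phase and a barrier is counted from the separated molecules. On the ordering of the two barriers, the blind forecast that the 2-thienyl member would have the lower barrier does not hold: the barrier in electronic energy above the separated molecules at ωB97M-V/def2-TZVP//B3LYP-D3(BJ)/def2-SVP in the gas phase for the 2-thienyl member, 13.3 kcal/mol, is higher than that for the methoxymethyl member, 10.8 kcal/mol. The blind forecast of 2.0 kcal/mol for the gap by which the 2-thienyl member would lie below the other, both barriers taken in electronic energy above the separated molecules at ωB97M-V/def2-TZVP//B3LYP-D3(BJ)/def2-SVP in the gas phase, came out 4.5 kcal/mol too large. Set member against member, the barrier in electronic energy above the separated molecules at ωB97M-V/def2-TZVP//B3LYP-D3(BJ)/def2-SVP in the gas phase of the 2-thienyl member lies 2.5 kcal/mol above that of the methoxymethyl member.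

Now the transition states, where the reacting atoms form a ring of five atoms in each member. The group sits on C2. The bond to ask about next is O6-C2. By bond order is meant the Wiberg bond order in the IAO basis, at B3LYP-D3(BJ)/def2-SVP. O6-C2 has made 21% of its change in bond order at the transition state of the 2-thienyl member, and O6-C2 has made 26% of its change in bond order at the transition state of the methoxymethyl member.

The new bond on the terminal carbon is C7-C5. The two members are about the same in the mean share of their change in bond order that the two forming bonds have made and the share of its change in bond order that C7-C5 has made, all at the transition state. Looking inside one member, at the transition state of the 2-thienyl member, C7-C5 is further along than O6-C2.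

How evenly do the two forming bonds move in each member? The synchronicity at the transition state of the methoxymethyl member, 0.84, is larger than that at the transition state of the 2-thienyl member, 0.68. And where on the path do the saddle points stand? The transition state is early in both members.

The step ends in a ring with a double bond between C2 and C5, a single bond in place of the double bond between N3 and C7, and a single bond between N3 and O6, drawn as `CC(C)(C)N1CC=C(c2cccs2)O1` for the 2-thienyl member and `COCC1=CCN(C(C)(C)C)O1` for the methoxymethyl member. What energy separates the two ends of the step? The reaction energy in electronic energy between the separate, relaxed molecules of the two sides at ωB97M-V/def2-TZVP//B3LYP-D3(BJ)/def2-SVP in the gas phase for the methoxymethyl member, -51.4 kcal/mol, and that for the 2-thienyl member, -50.9 kcal/mol, are about the same.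

Last, the 2-thienyl member also shows a 6.8 kcal/mol barrier in electronic energy above the separated molecules at B3LYP-D3(BJ)/def2-SVP in the gas phase for the 2-thienyl member. The methoxymethyl member shows a 5.8 kcal/mol barrier in electronic energy above the separated molecules at B3LYP-D3(BJ)/def2-SVP in the gas phase for the methoxymethyl member.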